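`C[C:6](C)=[S+:3][O-:8].CO/[CH:9]=[CH:1]/C=O`

The ring in which the bonds change holds five atoms at the transition state: C6, S3, O8, C9 and C1, the labelled atoms of `C[C:6](C)=[S+:3][O-:8].CO/[CH:9]=[CH:1]/C=O>>CO[C@H:9]1[O:8][S:3][C:6](C)(C)[C@@H:1]1C=O`. Neither partner contains a ring as drawn. One partner, `C[C:6](C)=[S+:3][O-:8]`, has a double bond between C6 and S3, and C6 also carries two methyl groups. S3 bears a formal positive charge, and O8, bonded to S3, bears a formal negative one. C6 and O8 are thus the two ends of the three-atom chain C6-S3-O8. The other partner, `CO/[CH:9]=[CH:1]/C=O`, has a carbon-carbon double bond, C1-C9, with the methoxy group on C9 and the formyl group on C1, drawn trans to each other. C1 and C9 are the two ends of this unit. Two pairings of the four end atoms are conceivable: C6 with C1 and O8 with C9, or C6 with C9 and O8 with C1. The product as drawn, `CO[C@H:9]1[O:8][S:3][C:6](C)(C)[C@@H:1]1C=O`, has C6 bonded to C1 and O8 bonded to C9. Two bonds form in the same step, C6-C1 and O8-C9. C6-S3 drops to a single bond. C1-C9 drops to a single bond. S3-O8 is drawn single on both sides of the arrow, and the drawn product bears no formal charges. Read around the product, the ring runs O8, S3, C6, C1, C9 and back to O8, with five members. C9 now bears two oxygen atoms, O8 and the methoxy oxygen, while C1 keeps the formyl group and C6 its two methyl groups. C1 and C9 are stereocentres of defined configuration as drawn. At the saddle point the arrangement is endo, and the formyl group is s-trans to the reacting C1-C9 double bond. How high is the barrier of this step? Each number in a solvent rests on single points at the gas-phase geometries, in electronic energy at B3LYP-D3(BJ)/def2-SVP, and is set against the gas phase; the barrier is counted from the complex of the two partners; up to 0.5 kcal/mol counts as about the same. The calculation assigns the step a barrier of 18.8 kcal/mol in the gas phase. For acetonitrile, the conductor-like model raises the barrier by 0.6 kcal/mol; SMD raises it by 0.1 kcal/mol: the second counts as about the same as in the gas phase. For toluene, the conductor-like model raises the barrier by 0.3 kcal/mol; SMD leaves it unchanged to the tenth of a kcal/mol: both count as about the same as in the gas phase. Between the two solvents in the conductor-like model the barrier differs by 0.3 kcal/mol, which counts as about the same. By charge is meant the IAO charge. The labelled atoms are C6, S3 and O8 of the sulfur-bearing partner and C9 and C1 of the methoxy-bearing partner, and at them C6-C1 and O8-C9 form and C6-S3 and C1-C9 drop to single bonds. Signs aside, the labelled atoms bear 0.43 e less charge at the transition state than at the reactant end of the path. In every 100 steps computed alike whose labelled atoms bear over 0.10 e less charge, signs aside, at the transition state, acetonitrile in the conductor-like model lowers the barrier in 31, raises it in 33 and leaves it about the same in 36: this step belongs to the 33 with the higher barrier; in SMD acetonitrile leaves this step's barrier about the same.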